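I start with the ring of atoms in which the bonds change, and I write the step out to find it: `C/[CH:7]=[N+:4](/C)[O-:8].CCC(=O)/[CH:9]=[CH:1]\C>>CCC(=O)[C@H:9]1[C@H:7](C)[N:4](C)[O:8][C@H:1]1C`. At the saddle point the reacting atoms form a ring of five: C7, N4, O8, C1 and C9. I walk round it. C7 carries a methyl group and a hydrogen, and it is double-bonded to N4. N4 carries a methyl group and the positive charge. O8 is bonded to N4 and carries the negative charge. In the other molecule, C9 and C1 share the double bond. C9 carries the propanoyl group, and C1 carries a methyl group.

The step drawn here, read from left to right, is a 1,3-dipolar cycloaddition of a nitrone to an alkene.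

Two bonds form: C7-C9 and O8-C1. C7-N4 drops to a single bond. C9-C1 drops to a single bond. That much I can read from the drawing, and I commit to it. This saddle point is endo, and in it the carbonyl of the propanoyl group is s-cis to the reacting C9-C1 double bond.

Now the geometry. The saddle point and the minima on both sides were optimised at B3LYP-D3(BJ)/def2-SVP. Every other level is a single point on those geometries. The structures stay fixed, and only the level changes. What does each other level do to the barrier? How high is the barrier at each one? What is the reaction energy at each one? I take these questions in that order.

Energies are given in electronic energy at B3LYP-D3(BJ)/def2-SVP in the gas phase and a barrier is counted from the separated molecules, unless something else is named.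

I begin by swapping the basis set and leaving the method alone. With B3LYP-D3(BJ)/def2-SVP as the reference, B3LYP-D3(BJ)/6-31G(d)//B3LYP-D3(BJ)/def2-SVP moves the barrier, counted from the separated molecules, by no more than 0.7 kcal/mol, in electronic energy in the gas phase: the two values count as about the same. Now I swap in a second basis set, still with the same method. With B3LYP-D3(BJ)/def2-SVP as the reference, B3LYP-D3(BJ)/def2-TZVP//B3LYP-D3(BJ)/def2-SVP gives a barrier, counted from the separated molecules, that is 5.6 kcal/mol higher, in electronic energy in the gas phase. Next I change the method and go back to the first of those two basis sets. With B3LYP-D3(BJ)/def2-SVP as the reference, M06-2X/6-31G(d)//B3LYP-D3(BJ)/def2-SVP moves the barrier, counted from the separated molecules, by no more than 0.2 kcal/mol, in electronic energy in the gas phase: the two values count as about the same. Then I take a further method, on the second of them. With B3LYP-D3(BJ)/def2-SVP as the reference, ωB97M-V/def2-TZVP//B3LYP-D3(BJ)/def2-SVP gives a barrier, counted from the separated molecules, that is 4.8 kcal/mol higher, in electronic energy in the gas phase.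

That covers the shifts. How high is the barrier itself, level by level? The barrier in electronic energy above the separated molecules in the gas phase, always with the saddle point and the minima on both sides as optimised at B3LYP-D3(BJ)/def2-SVP, comes to 5.5 kcal/mol at B3LYP-D3(BJ)/def2-SVP, 4.8 kcal/mol at B3LYP-D3(BJ)/6-31G(d), 11.1 kcal/mol at B3LYP-D3(BJ)/def2-TZVP, 5.7 kcal/mol at M06-2X/6-31G(d) and 10.3 kcal/mol at ωB97M-V/def2-TZVP.

Now the two ends of the step: the two separate molecules on the left, the product on the right. I keep the same order of levels. I begin at the geometry's own level, where the step has a -27.8 kcal/mol reaction energy in electronic energy between the separate, relaxed molecules of the two sides at B3LYP-D3(BJ)/def2-SVP in the gas phase. Next comes a -29.1 kcal/mol reaction energy in electronic energy between the separate, relaxed molecules of the two sides at B3LYP-D3(BJ)/6-31G(d)//B3LYP-D3(BJ)/def2-SVP in the gas phase. After that I write down a -21.2 kcal/mol reaction energy in electronic energy between the separate, relaxed molecules of the two sides at B3LYP-D3(BJ)/def2-TZVP//B3LYP-D3(BJ)/def2-SVP in the gas phase. Then comes a -37.9 kcal/mol reaction energy in electronic energy between the separate, relaxed molecules of the two sides at M06-2X/6-31G(d)//B3LYP-D3(BJ)/def2-SVP in the gas phase. The final entry is a -33.1 kcal/mol reaction energy in electronic energy between the separate, relaxed molecules of the two sides at ωB97M-V/def2-TZVP//B3LYP-D3(BJ)/def2-SVP in the gas phase.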